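Which bonds have to be made and broken in `CCCC[N+:2]([B-:8](F)(F)[CH2:1][CH:6]=[CH2:3])=[CH2:9]>>CCCC[N:2]([B:8](F)F)[CH2:9][CH2:3][CH:6]=[CH2:1]`? C3-C9 has to form and C1-B8 has to break.

The step drawn here, read from left to right, is a transfer of the allyl group from boron to the imine carbon within the adduct of an allylborane with an imine, over a ring of six, giving an aminoborane.

What does the adduct hold at its reacting atoms? B8 carries a formal negative charge and four bonds: two to fluorine, one to N2 and one to the methylene carbon C1 of the allyl group. N2 carries a formal positive charge and bears B8, a butyl chain and a double bond to the methylene carbon C9. In the allyl group, C6 bears one hydrogen and a double bond to the terminal carbon C3.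

Which other bonds change in the drawing? C3-C6 drops to a single bond, C6-C1 rises to a double bond and N2-C9 drops to a single bond. At the saddle point, the ring of six runs through C1, C6, C3, C9, N2 and B8.

What is new in the product? In the aminoborane, C9 is a methylene carbon joined to N2 and C3, and C1 is the terminal carbon of the new double bond. B8 is bonded to three atoms, N2 and the two fluorines, and the formal charges on N2 and B8 are gone.

Counted from the reactant at its lowest located minimum: electronic energies, gas phase, geometries from B3LYP-D3(BJ)/def2-SVP throughout. The transition state computed for this step is a boat.

The barrier of this step: 13.9 kcal/mol at M06-2X/def2-TZVP; 15.0 kcal/mol at ωB97M-V/def2-TZVP; the move, +1.1 kcal/mol.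

For that change the class's median is +0.9 kcal/mol over 192 steps computed alike; eight of ten lie between +0.5 kcal/mol and +1.2 kcal/mol; this step lies inside that span.

The ωB97M-V/def2-TZVP barrier of a next step computed alike is estimated from its M06-2X/def2-TZVP barrier by adding the class's median, and 0.4 kcal/mol is the allowance: eight of ten or more of the steps counted came within the allowance.

By themselves this step's two barriers differ by 1.1 kcal/mol; counting the median in, the sum is 14.8 kcal/mol, the distance 0.2 kcal/mol: within the allowance.

This step belongs to the 192 steps counted.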